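Look at the step on the board, everyone: `C([C@@]1(c2cccc(c2)Oc2cc(ccc2C#N)[C@@](c2n(cnc2)C)(N[C:6]([O:2][C:8](C)([CH3:3])C)=[O:4])C)CCCCN(C1=O)C)CC>>CCC[C@@]1(c2cc(ccc2)Oc2cc([C@@](N[C:6]([OH:4])=[O:2])(C)c3n(C)cnc3)ccc2C#N)CCCCN(C1=O)C.C[C:8](=[CH2:3])C`. At first sight the forecaster thought that the tertiary centre C8 would carry positive charge well. The forecaster pictured a polar saddle point close to a tert-butyl cation paired with a carbamate anion.

What about the barrier? The forecaster reasoned that the nitrogen lone pair would feed the carbonyl and expected that donation to lower the barrier slightly against a tert-butyl ester. The forecaster argued that charge separation would find no stabilisation in the gas phase, and it expected the barrier to feel that lack. It judged the size of the barrier from simple tertiary ester eliminations, with the carbamate's donation as the offset.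

And the geometry? The forecaster expected O2-C8 to be stretched because the tertiary centre would tolerate ionization. It expected that stretch to exceed the one in primary or secondary analogues. The forecaster pictured H3 in flight between C3 and O4, slightly nearer carbon. It reasoned that the carbonyl oxygen would be a strong base in an ion-pair-like structure.

The drawing shows a loss of isobutene from a tert-butyl carbamate.

Now read the drawing with me. O2-C8 and C3-H3 break, and O4-H3 forms. C6-O4 becomes a single bond, while C6-O2 and C8-C3 each rise to a double bond. The cyano group and the imidazole ring are drawn the same on both sides.

What does the calculation say? OrbMol v2 (a neural network potential) supplied energies and structures. The potential was built to copy ωB97M-V in def2-TZVPD. A small network taught on similar steps at the potential's target DFT level corrected the electronic energies. Barriers start from the starting minimum, in gas-phase electronic energy.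

For the step as a whole, the computation returns a 13.3 kcal/mol reaction energy between the minima at either end, where the products remain together as one complex. How high is the climb? You are looking at a 42.6 kcal/mol barrier. The blind forecast of 40.0 kcal/mol for the barrier proved 2.6 kcal/mol too low. The path was followed from one initial conformer.

Which distances come next? Take O2-C8. You find O2-C8 at 1.47 Å at the path's reactant end and O2-C8 measuring 2.19 Å at the saddle point. The forecast of 2.30 Å for O2-C8 was 0.11 Å too long.

GFN2-xTB supplied the Wiberg bond orders. How far have the bonds among the heavy atoms changed? The calculation reports an O2-C8 bond order of 0.20 at the transition state, a C6-O2 bond order of 1.43 and a C6-O4 bond order of 1.35. On the isobutene side you read a C8-C3 bond order of 1.37.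

The forming bond O4-H3 comes next. Here you have O4-H3 of length 1.39 Å at the saddle point and O4-H3 measuring 0.98 Å at the end of the path. The matching figure is an O4-H3 bond order of 0.29 in the transition structure.

One bond remains. For C3-H3 you have a C3-H3 bond order of 0.54. The distances there are C3-H3 measuring 1.09 Å at the start of the path and C3-H3 measuring 1.26 Å at the saddle. The guess of 1.30 Å for C3-H3 lay 0.04 Å too long. Zero-point energy is left out of the electronic energies, and a hydrogen moves in this step.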